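`CC(C)(C)OC(=O)[C:2]#[C:3][CH2:8][O:5][CH:4]=[CH2:7]`

C7-C2 and O5-C8 are the two bonds that have to be made and broken in `CC(C)(C)OC(=O)[C:2]#[C:3][CH2:8][O:5][CH:4]=[CH2:7]>>CC(C)(C)OC(=O)[C:2]([CH2:7][CH:4]=[O:5])=[C:3]=[CH2:8]`. The step drawn here, read from left to right, is a propargyl Claisen-type [3,3]-sigmatropic rearrangement to an allene.

What is the starting molecule? It is an open chain: a tert-butyl ester of an alkynoic acid, with a vinyl ether arm on the alkyne. The ester group stands on C2, one end of the triple bond C3-C2. The other end, C3, bears the methylene carbon C8. C8 is bonded to the ether oxygen O5, and O5 is bonded to C4 of a vinyl group. C4 bears one hydrogen, and the other end of that vinyl group, C7, is a terminal methylene carbon with two.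

Which bonds change, and how? One bond forms and one breaks. C7-C2 forms, joining the terminal carbon of the vinyl group to the alkyne carbon that holds the ester group. O5-C8 breaks, which cuts the chain at the ether oxygen. Four further bonds change their order. C4-O5 rises to a double bond, and so does C8-C3. C7-C4 drops to a single bond, and the triple bond C3-C2 drops to a double bond.

What do the reacting atoms make at the saddle point? There they form a ring of six atoms: C2, C3, C8, O5, C4 and C7, in that order around it.

What is new in the product? C2, C3 and C8 now make up an allene that ends in the methylene carbon C8. C4 is now an aldehyde carbon with O5 as its oxygen, and C7 is a methylene link between C4 and C2, which still bears the ester group.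

Geometries from B3LYP-D3(BJ)/def2-SVP; on them electronic energies in the gas phase, barriers from the reactant at its lowest located minimum. This step's barrier reads 32.9 kcal/mol at M06-2X/def2-TZVP and 31.4 kcal/mol at ωB97M-V/def2-TZVP, a move by -1.5 kcal/mol. Eight of ten of the 112 steps of its class computed alike show a move between -1.8 kcal/mol and -0.9 kcal/mol, with a median of -1.2 kcal/mol: this step lies inside that span. For a next step of this class computed alike: add the class's median to the barrier at M06-2X/def2-TZVP and allow for 0.6 kcal/mol: in eight of ten or more of these steps the sum lay that near the barrier at ωB97M-V/def2-TZVP. On this step itself 32.9 kcal/mol with the median added gives 31.7 kcal/mol, 0.3 kcal/mol from the 31.4 kcal/mol at ωB97M-V/def2-TZVP: within that allowance; with nothing added the two barriers lie 1.5 kcal/mol apart; this step is one of the 112 steps counted.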